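`CO/[CH:4]=[CH:6]/[CH2:7][O:9][C:3](C)=[CH2:8]>>CO[C@@H:4]([CH2:8][C:3](C)=[O:9])[CH:6]=[CH2:7]`

As drawn, the reactant is an allyl vinyl ether: an isopropenyl group sits on the ether oxygen, and the allyl part ends in a methoxy-bearing alkene carbon. The product is a methyl ketone with a terminal vinyl group next to the methoxy-bearing carbon. One bond forms, C8-C4, and one bond breaks, O9-C7; the reacting atoms make up a ring of six atoms at the transition state, in the boat shape.

The Wiberg bond orders (IAO basis, at B3LYP-D3(BJ)/def2-SVP) of the bonds that change, each at the reactant end of the path, at the transition state and at the product end: C8-C4 0.00, 0.27, 0.98; O9-C7 0.93, 0.32, 0.00; C3-O9 1.06, 1.41, 1.88; C7-C6 1.03, 1.50, 1.98; C8-C3 1.81, 1.47, 0.97; C6-C4 1.80, 1.38, 1.00.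

O9-C7 joins the ether oxygen to the allylic methylene group, and C8-C4 links the methylene end of the isopropenyl group to the carbon that carries the methoxy group; in the calculation, at the transition state O9-C7, which breaks, has gone through 66% of its change in bond order, the most among the bonds that form or break, and C8-C4, which forms, through 28%, the least. The synchronicity at the transition state is 0.59: it is counted only over the bonds that form or break (C8-C4 and O9-C7), not over those that only change their order, and 1 would mean that all of them have gone through the same share of their change in bond order.

Again reactant end, transition state, product end of the path: the labelled atoms' IAO charges, at B3LYP-D3(BJ)/def2-SVP, in e: C8 -0.41, -0.37, -0.31; C3 0.22, 0.29, 0.39; O9 -0.34, -0.47, -0.40; C7 -0.03, -0.14, -0.28; C6 -0.26, -0.23, -0.15; C4 0.07, 0.13, 0.10.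

O9 is the ether oxygen of the reactant and the carbonyl oxygen of the ketone, bonded to C3 throughout. C7 is the methylene carbon beside it, which ends as the terminal carbon of the vinyl group. The computed charges show that the two largest shifts toward negative charge among the labelled atoms on the way to the transition state are O9's and C7's: 0.13 e and 0.11 e. By the transition state about half of the shift in charge on the labelled atoms has taken place. The Wiberg orders of an atom's own changing bonds, summed at the reactant end of the path, then at the transition state, then at the product end: O9 (O9-C7 and C3-O9): 1.99, 1.73, 1.88, with its lowest value at the transition state; C7 (O9-C7 and C7-C6): 1.96, 1.82, 1.98, with its lowest value at the transition state.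

For the rearrangement of this allyl vinyl ether to the ketone the calculation gives a 35.2 kcal/mol barrier in electronic energy above the reactant at its lowest located minimum at ωB97M-V/def2-TZVP//B3LYP-D3(BJ)/def2-SVP in the gas phase.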